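The bonds that have to break in `COC(=O)[C@@:2]12[C@H](C(F)(F)F)C[C@@H:3]([CH:4]=[CH:1]1)[O:8][C:6]2=O>>COC(=O)[C:2]1=[CH:1][CH:4]=[CH:3]C[C@H]1C(F)(F)F.O=[C:6]=[O:8]` are C2-C6 and C3-O8. The step drawn here, read from left to right, is a retro-Diels-Alder loss of carbon dioxide from the bicyclic adduct of a 2-pyrone and an alkene. The reactant, `COC(=O)[C@:2]12[CH:1]=[CH:4][C@H:3](C[C@H]1C(F)(F)F)[O:8][C:6]2=O`, is a bicycle whose two bridgehead carbons, C2 and C3, are joined by three bridges of two atoms each. One bridge is the alkene C1-C4. A second is the lactone unit, in which C6 is bonded to C2, carries a carbonyl oxygen and is tied through O8 to C3. The third is a saturated pair of carbons: a methylene group bonded to C3, and a methine carbon bonded to C2 that bears the trifluoromethyl group. C2 is a quaternary carbon; its fourth substituent, beside C1, C6 and the methine carbon, is the methyl ester group. C3 bears one hydrogen beside C4, O8 and the methylene carbon, and C1 and C4 bear one hydrogen each. With C2-C6 and C3-O8 broken, the lactone bridge leaves as carbon dioxide, `O=[C:6]=[O:8]`, in which O8-C6 rises to a double bond. The other product, `COC(=O)[C:2]1=[CH:1][CH:4]=[CH:3]C[C@H]1C(F)(F)F`, is a ring of six carbons in which C2-C1 and C4-C3 rise to double bonds and C1-C4 drops to a single bond, giving a conjugated diene. C2 is now an alkene carbon bearing the methyl ester group, and C3 is an alkene carbon bearing one hydrogen and the methylene group. Electronic energies in the gas phase, barriers from the reactant at its lowest located minimum; both levels on geometries from B3LYP-D3(BJ)/def2-SVP. This step's barrier is 31.2 kcal/mol at B3LYP/def2-SVP and 30.9 kcal/mol at B3LYP-D3(BJ)/def2-SVP: it moves by -0.3 kcal/mol. Over 244 steps of the class, computed alike, that change has a median of -0.3 kcal/mol; its middle eight tenths run from -0.7 kcal/mol to +0.2 kcal/mol: this step lies inside that span. In the median the class hardly moves, by -0.3 kcal/mol: what matters is the allowance; what carries over to a next step computed alike is the barrier at B3LYP/def2-SVP plus the class's median, with an allowance of 0.5 kcal/mol, as an estimate of the barrier at B3LYP-D3(BJ)/def2-SVP: eight of ten or more of the counted steps lay inside. This step's own barriers, 31.2 kcal/mol at B3LYP/def2-SVP and 30.9 kcal/mol at B3LYP-D3(BJ)/def2-SVP, differ by 0.3 kcal/mol; adding the median gives 30.9 kcal/mol and leaves 0.0 kcal/mol: within the allowance. The 244 steps counted include this step.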